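All four paths start from the same pair of molecules, the diene `C/[CH:2]=[CH:9]/[CH:8]=[CH:1]/Cl` and the alkene `N#C[CH:4]=[CH2:5]`, and all four end in a cyclohexene that carries a methyl group, a chlorine atom and a cyano group. In the diene, C2 bears the methyl group and C1 bears the chlorine atom. In the alkene, C4 bears the cyano group and C5 is the methylene end. In every case two new carbon-carbon bonds join the ends of the diene to the two alkene carbons, C2-C9, C8-C1 and C4-C5 drop to single bonds, C9-C8 rises to a double bond, and the reacting atoms form a ring of six atoms at the transition state.

The fork has two branches. One concerns which end of the diene meets which alkene carbon. On path 2 and path 1 the new bonds are C2-C5 and C1-C4, which places the cyano group next to the carbon that bears chlorine, as in `C[C@@H:2]1[CH:9]=[CH:8][C@H:1](Cl)[C@@H:4](C#N)[CH2:5]1` and `C[C@H:2]1[CH:9]=[CH:8][C@@H:1](Cl)[C@@H:4](C#N)[CH2:5]1`. On path 4 and path 3 the new bonds are C2-C4 and C1-C5, which places the cyano group next to the carbon that bears the methyl group, as in `C[C@@H]1C=C[C@H](Cl)C[C@H]1C#N` and `C[C@H]1C=C[C@@H](Cl)C[C@H]1C#N`. The other branch concerns the mode of approach: path 2 and path 4 go through an exo transition state, path 1 and path 3 through an endo one. Three questions are open. How far have the new bonds come at each saddle point? How evenly do the bond changes proceed? How high is each barrier from the common zero?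

A convention is needed for the first question: by bond order is meant the Wiberg bond order in the IAO basis, by charge the IAO charge, at B3LYP-D3(BJ)/def2-SVP. On the exo path that joins C4 to C1, the two forming bonds have made 37% of their change in bond order on average at the transition state of path 2, and the same structure shows a synchronicity of 0.78 at the transition state of path 2. For its exo counterpart of the other orientation, the two forming bonds have made 36% of their change in bond order on average at the transition state of path 4, with a synchronicity of 0.79 at the transition state of path 4. In the endo structure of the first orientation, the two forming bonds have made 36% of their change in bond order on average at the transition state of path 1, alongside a synchronicity of 0.79 at the transition state of path 1. In the remaining endo structure, the two forming bonds have made 35% of their change in bond order on average at the transition state of path 3, and the calculation assigns it a synchronicity of 0.81 at the transition state of path 3. As to the position of the saddle points along the reaction, the transition state is early in all four paths.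

The barriers come next, and they too need a convention: unless something else is named, an energy here is an electronic energy at ωB97M-V/def2-TZVP on geometries from B3LYP-D3(BJ)/def2-SVP in the gas phase, and a barrier is counted from the separated molecules. Path 2 has a barrier of 19.2 kcal/mol in electronic energy above the separated molecules at ωB97M-V/def2-TZVP//B3LYP-D3(BJ)/def2-SVP in the gas phase on path 2. Path 4 comes to a barrier of 18.2 kcal/mol in electronic energy above the separated molecules at ωB97M-V/def2-TZVP//B3LYP-D3(BJ)/def2-SVP in the gas phase on path 4. Path 1 shows a barrier of 19.4 kcal/mol in electronic energy above the separated molecules at ωB97M-V/def2-TZVP//B3LYP-D3(BJ)/def2-SVP in the gas phase on path 1. For path 3 the computed value is a barrier of 18.4 kcal/mol in electronic energy above the separated molecules at ωB97M-V/def2-TZVP//B3LYP-D3(BJ)/def2-SVP in the gas phase on path 3. Across the four members the result is a range of 1.2 kcal/mol between the lowest and the highest value of the barrier in electronic energy above the separated molecules at ωB97M-V/def2-TZVP//B3LYP-D3(BJ)/def2-SVP in the gas phase in the series.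

What do the pairwise comparisons say? Within the orientation that joins C1 to C4, the barrier in electronic energy above the separated molecules at ωB97M-V/def2-TZVP//B3LYP-D3(BJ)/def2-SVP in the gas phase on path 2, 19.2 kcal/mol, and that on path 1, 19.4 kcal/mol, are about the same. Between the two exo structures, the barrier in electronic energy above the separated molecules at ωB97M-V/def2-TZVP//B3LYP-D3(BJ)/def2-SVP in the gas phase of path 4 and that of path 2 lie 1.0 kcal/mol apart, which counts as about the same. Within the orientation that joins C2 to C4, the barrier in electronic energy above the separated molecules at ωB97M-V/def2-TZVP//B3LYP-D3(BJ)/def2-SVP in the gas phase of path 4 and that of path 3 lie 0.2 kcal/mol apart, which counts as about the same. On the verdict, path 4 and path 3 lie too close to name a winner.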